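`CC(C)C[C:10]([C:9](C)=[O:6])=[C:1]=[O:5].C[C:8]#[CH:4]`

One position changes in this series, the group on C10, and six groups are tried there: isobutyl, cyclopentyl, 3-pyridyl, dimethoxymethyl, 4-pyridyl and 2-pyridyl. Everything else stays put. Take the isobutyl member as the model: `CC(C)C[C:10]([C:9](C)=[O:6])=[C:1]=[O:5].C[C:8]#[CH:4]>>CC(C)C[c:10]1[c:9](C)[o:6][c:8](C)[cH:4][c:1]1=[O:5]`. The ketene `C[C:9](=[O:6])[C:10](=[C:1]=[O:5])CC(C)C` meets `[CH:4]#[C:8]C`, and that alkyne is the partner in all six members. C10 carries three things: the varied group, the acetyl carbon C9 with its oxygen O6, and the ketene carbon C1 with its oxygen O5. The alkyne brings C8, which bears a methyl group, and C4, which bears a hydrogen.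

Two bonds form: O6-C8 and C1-C4. The product, `C[c:8]1[cH:4][c:1](=[O:5])[c:10](CC(C)C)[c:9](C)[o:6]1`, is a six-membered ring with one oxygen in it and a carbonyl group on it. As drawn, O6-C9 drops to a single bond, C10-C1 drops to a single bond, C9-C10 rises to a double bond, and C8-C4 drops to a double bond.

What differs sits right beside the reacting atoms. The varied group is attached to C10, and C10 is bonded to C1, one end of a new bond, and to C9, which holds O6, one end of the other. The six members fall into three sets as drawn. Isobutyl and cyclopentyl are saturated hydrocarbon groups: the isobutyl member has a methylene carbon on C10, the cyclopentyl member a ring carbon bearing one hydrogen. The three pyridyl members carry a pyridine ring and differ only in the place of its nitrogen: beside the attachment carbon in the 2-pyridyl member, one atom on in the 3-pyridyl member, opposite it in the 4-pyridyl member. The dimethoxymethyl member stands alone: the carbon on C10 bears two methoxy groups and one hydrogen.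

So what a chemist planning this ring wants to know is plain. How high is the climb for each group, does the place of the pyridine nitrogen matter, and what else changes from member to member?

Energies are given in electronic energy at ωB97M-V/def2-TZVP//B3LYP-D3(BJ)/def2-SVP in the gas phase, unless something else is named, and a barrier is counted from the separated molecules. In the calculation, the lowest barriers in electronic energy above the separated molecules at ωB97M-V/def2-TZVP//B3LYP-D3(BJ)/def2-SVP in the gas phase in the series are about the same: 19.8 kcal/mol for the 4-pyridyl member, 20.4 kcal/mol for the 3-pyridyl member and 20.8 kcal/mol for the dimethoxymethyl member. As for the two saturated groups, the barrier in electronic energy above the separated molecules at ωB97M-V/def2-TZVP//B3LYP-D3(BJ)/def2-SVP in the gas phase for the isobutyl member, 22.1 kcal/mol, and that for the cyclopentyl member, 22.8 kcal/mol, are about the same. The pyridine ring with its nitrogen beside the attachment carbon comes with a barrier for the 2-pyridyl member of 23.3 kcal/mol in electronic energy above the separated molecules at ωB97M-V/def2-TZVP//B3LYP-D3(BJ)/def2-SVP in the gas phase. Across all six, the calculation finds a range of 3.5 kcal/mol between the lowest and the highest value of the barrier in electronic energy above the separated molecules at ωB97M-V/def2-TZVP//B3LYP-D3(BJ)/def2-SVP in the gas phase in the series.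

Next, the two new bonds. Charges are IAO charges and bond orders are Wiberg bond orders in the IAO basis, at B3LYP-D3(BJ)/def2-SVP. How far has each come at the top of the climb, and which has come further? The transition state is early in all six members. For the two saturated groups, the optimised structures have O6-C8 at 2.34 Å and C1-C4 at 1.98 Å at the transition state of the isobutyl member, and O6-C8 at 2.34 Å and C1-C4 at 1.99 Å at the transition state of the cyclopentyl member. At the transition state of the cyclopentyl member, O6-C8 is less advanced than C1-C4. The pyridyl members have O6-C8 at 2.37 Å and C1-C4 at 1.97 Å at the transition state of the 3-pyridyl member, O6-C8 at 2.38 Å and C1-C4 at 1.96 Å at the transition state of the 4-pyridyl member, and O6-C8 at 2.38 Å and C1-C4 at 1.96 Å at the transition state of the 2-pyridyl member. At the transition state of the 2-pyridyl member, C1-C4 is further along than O6-C8. The remaining group gives O6-C8 at 2.37 Å and C1-C4 at 1.98 Å at the transition state of the dimethoxymethyl member, and at the transition state of the dimethoxymethyl member, C1-C4 is further along than O6-C8.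

Now the energy of the whole change, from the ketene and the alkyne to the finished ring. The saturated groups give a reaction energy of -59.8 kcal/mol in electronic energy between the separate, relaxed molecules of the two sides at ωB97M-V/def2-TZVP//B3LYP-D3(BJ)/def2-SVP in the gas phase for the isobutyl member, and a reaction energy of -59.0 kcal/mol in electronic energy between the separate, relaxed molecules of the two sides at ωB97M-V/def2-TZVP//B3LYP-D3(BJ)/def2-SVP in the gas phase for the cyclopentyl member. With the pyridine nitrogen opposite the attachment carbon or one atom on from it, the calculation has a reaction energy of -60.0 kcal/mol in electronic energy between the separate, relaxed molecules of the two sides at ωB97M-V/def2-TZVP//B3LYP-D3(BJ)/def2-SVP in the gas phase for the 4-pyridyl member, and a reaction energy of -60.5 kcal/mol in electronic energy between the separate, relaxed molecules of the two sides at ωB97M-V/def2-TZVP//B3LYP-D3(BJ)/def2-SVP in the gas phase for the 3-pyridyl member. With the nitrogen beside that carbon, there is a reaction energy of -56.5 kcal/mol in electronic energy between the separate, relaxed molecules of the two sides at ωB97M-V/def2-TZVP//B3LYP-D3(BJ)/def2-SVP in the gas phase for the 2-pyridyl member. The two methoxy groups come with a reaction energy of -59.5 kcal/mol in electronic energy between the separate, relaxed molecules of the two sides at ωB97M-V/def2-TZVP//B3LYP-D3(BJ)/def2-SVP in the gas phase for the dimethoxymethyl member.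

Does the reaction energy go along with the barrier here?

Among the six members, in every pair that differs in both, the lower barrier in electronic energy above the separated molecules at ωB97M-V/def2-TZVP//B3LYP-D3(BJ)/def2-SVP in the gas phase goes with the lower reaction energy between the separate, relaxed molecules of the two sides; in five further pairs the barrier differs though the reaction energy does not.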